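What exactly is claimed when someone quotes one barrier? Take the structures as drawn: `[n:8]1cc(-c2cnn(C)c2)cc2c1ncnc2N[C@H](c1c(c(ccc1Cl)F)Cl)C.c1(F)ccc(cc1)[CH2:3][Br:5]>>Cn1cc(-c2c[n+:8]([CH2:3]c3ccc(cc3)F)c3ncnc(c3c2)N[C@H](c2c(Cl)c(F)ccc2Cl)C)cn1.[Br-:5]`. N8 is a ring nitrogen of the fused ring system; in the reactant it carries no substituent, and its ring neighbours are a fusion carbon and a carbon bearing hydrogen. C3 is a methylene group carrying Br5 and a para-fluorophenyl ring. In the product N8 carries C3 and a formal positive charge, and Br5 stands alone as bromide. N8-C3 forms and C3-Br5 breaks. As drawn, the step is an SN2 attack on an alkyl halide by the ring nitrogen of a pyridine-type heteroarene.

What has to be known before a barrier for this step means anything? Which kind of energy is meant, and from which zero is it counted? How far apart do the possible answers lie? A convention comes first: barriers start from the separated molecules, in gas-phase electronic energy, if nothing else is said. The source of the energies and coordinates is a neural network potential named OrbMol v2. For this step the computation finds a barrier of 23.0 kcal/mol above the separated molecules, in electronic energy. The path began from one initial conformer.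

Does that number survive a change in the kind of energy? The next kind to test is free energy with low modes after Grimme. That treatment counts each vibration as something between a plain oscillator and a free rotor, and the softer the vibration, the closer to the rotor. Free energy (low modes treated after Grimme, 298 K, 1 atm) instead of electronic energy lifts the barrier counted from the isolated molecules by 14.8 kcal/mol. The saddle point then carries a barrier of 37.8 kcal/mol above the isolated molecules, in free energy.

And the zero? Two partners can be counted apart, or as the pair that they form. From the complex of both partners the electronic barrier is 12.5 kcal/mol higher than from the separate molecules. The step then shows a barrier of 35.5 kcal/mol above the two partners' complex, in electronic energy. The same saddle point also carries a barrier of 36.2 kcal/mol above the partners' complex, in free energy. The potential approximates ωB97M-V in def2-TZVPD.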